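Take the ring as drawn, `COC(=O)[C:8]1=[CH:3][C@:9](C)([C:1](C)=O)[CH:5]=[CH:7]1`: five carbons, with C9 as the quaternary one. C9 carries a methyl group and an acetyl group, and C1 is the carbonyl carbon of that acetyl. On one side of C9 stands C3, which carries one hydrogen and is joined to C8. C8 carries the methyl ester. On the other side of C9 stands C5, and C7 links C5 back to C8. The product as drawn is `COC(=O)[C:8]1=[CH:7][CH:5]=[C:9](C)[C@H:3]1[C:1](C)=O`. There the acetyl group sits on C3, which keeps its hydrogen, and C9 is left with its methyl group. So C1-C3 forms and C1-C9 breaks. Around the ring, C9-C5 rises to a double bond and C8-C7 rises to a double bond, while C3-C8 drops to a single bond and C7-C5 drops to a single bond.

The step drawn here, read from left to right, is a [1,5]-sigmatropic shift of an acyl group around a cyclopentadiene ring.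

From these structures one would expect the acetyl group to move from C9 to C3 through a single bridged transition state. The forecaster reasoned that the carbonyl of a migrating acyl group could take up electron density from the diene. It expected a barrier well below that of a simple alkyl shift. The forecaster argued that C1 would be bonded to both ring carbons in the bridged geometry, so neither bond change should clearly lead. The breaking of C1-C9 and the forming of C1-C3 should advance together. The transition state should lie near the middle of the path. The path should run smoothly in a single stage, with no intermediate plateau.

Now follow the path. Here the level is B3LYP-D3(BJ)/def2-SVP in the gas phase, energies are told in electronic energy and a barrier is measured from the minimum at the reactant end of the path, save where something else is named. The charges are IAO charges and the bond orders are of Wiberg's kind, in the IAO basis. Start with C1 and the ring carbons C3 and C9: the point at 1% of the stretch of the path in which the bonds change has an electronic energy at B3LYP-D3(BJ)/def2-SVP in the gas phase of 4.5 kcal/mol above the minimum at the reactant end of the path, with 2.28 Å for C1-C3 (bond order 0.07), 1.60 Å for C1-C9 (0.84).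

Where does the transition state lie? The transition state is reached at 57% of the stretch of the path in which the bonds change. The bonds to read there are C1-C3 and C1-C9: the point at 57% of the stretch of the path in which the bonds change has an electronic energy at B3LYP-D3(BJ)/def2-SVP in the gas phase of 16.7 kcal/mol above the minimum at the reactant end of the path, with 1.96 Å for C1-C3 (bond order 0.38), 1.94 Å for C1-C9 (0.41). The blind forecast that the transition state would be central holds: judged by how far the bond changes have come at the transition state, 47% on average (under 40% early, over 60% late), the transition state is central; the per cent of the stretch says where it lies on the way, which is another measure.

Do C1-C3 and C1-C9 change together or one after the other? The blind forecast that the two bonds would change together along the path is left without a verdict here. On the shape of the path, the forecast that the path would run in one stage holds: the path has a single stage.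

Now the barrier. The calculation gives a barrier of 19.6 kcal/mol at ωB97M-V/def2-TZVP//B3LYP-D3(BJ)/def2-SVP in the gas phase, in electronic energy, above the minimum at the reactant end of the path. The path itself has a barrier of 16.7 kcal/mol at B3LYP-D3(BJ)/def2-SVP in the gas phase, in electronic energy, above the minimum at the reactant end of the path. The blind forecast of 24.0 kcal/mol for the barrier in electronic energy above the minimum at the reactant end of the path at B3LYP-D3(BJ)/def2-SVP in the gas phase lies 7.3 kcal/mol over the calculated value.

At 57% of the stretch of the path in which the bonds change, the path is not yet at its end: the energy there lies 23.5 kcal/mol above the minimum at the product end of the path. The step comes out with a -6.8 kcal/mol reaction energy at B3LYP-D3(BJ)/def2-SVP in the gas phase, in electronic energy, between the minima at the two ends of the path.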